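Both reactions start from the same nitrile oxide, `[O-][N+]#Cc1cccc(C(F)(F)F)c1`, and in both it adds across the triple bond of a terminal alkyne. The aryl ring and its substituent are common to the two cases, and the reacting atoms carry the same labels throughout. For the methyl member the reaction reads `FC(F)(F)c1cccc([C:9]#[N+:4][O-:6])c1.C[C:5]#[CH:1]>>C[c:5]1[c:9](-c2cccc(C(F)(F)F)c2)[n:4][o:6][cH:1]1`. Two bonds form, C9-C5 and O6-C1, and at the transition state the reacting atoms make a ring of five atoms.

One group differs: the substituent on C5 of the alkyne, methyl in `[CH:1]#[C:5]C` and trifluoromethyl in `[CH:1]#[C:5]C(F)(F)F`. C5 is itself a reacting atom, one that gains a bond, and the varied group sits directly on it. C1, at the other end of the triple bond, bears hydrogen in both alkynes. What does this exchange do to the barrier? And what happens to the two new bonds at the transition state?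

Unless something else is named, barriers are counted from the separated molecules and given in electronic energy, in the gas phase, at ωB97M-V/def2-TZVP//B3LYP-D3(BJ)/def2-SVP. For the exchange on C5, from the trifluoromethyl member to the methyl member the barrier in electronic energy above the separated molecules at ωB97M-V/def2-TZVP//B3LYP-D3(BJ)/def2-SVP in the gas phase goes up by 5.6 kcal/mol, from 11.1 kcal/mol to 16.7 kcal/mol.

Now the transition states. By bond order is meant the Wiberg bond order in the IAO basis, at B3LYP-D3(BJ)/def2-SVP. The bond to ask about is C9-C5, which ends on the substituted carbon, and beside it stands O6-C1. How far has each come in the two members? With the trifluoromethyl group on C5, C9-C5 and O6-C1 are about equally far along at the transition state of the trifluoromethyl member. Turning to the methyl group, at the transition state of the methyl member, C9-C5 and O6-C1 are about equally far along. Set side by side, the two members are about the same in the mean share of their change in bond order that the two forming bonds have made, the share of its change in bond order that C9-C5 has made and the share of its change in bond order that O6-C1 has made, all at the transition state.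

How evenly do the two bonds change? The synchronicity at the transition state of the methyl member, 0.93, is smaller than that at the transition state of the trifluoromethyl member, 0.99. And where on the path does the saddle point lie? In the calculation, the transition state is early in both members.

The step ends at the isoxazoles `C[c:5]1[cH:1][o:6][n:4][c:9]1-c1cccc(C(F)(F)F)c1` and `FC(F)(F)c1cccc(-[c:9]2[n:4][o:6][cH:1][c:5]2C(F)(F)F)c1`, which carry the varied group on C5. For these two ends of the path, the reaction energy in electronic energy between the separate, relaxed molecules of the two sides at ωB97M-V/def2-TZVP//B3LYP-D3(BJ)/def2-SVP in the gas phase for the trifluoromethyl member, -89.3 kcal/mol, is lower than that for the methyl member, -82.4 kcal/mol.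

A final comparison concerns the method that supplied the geometries: the barrier in electronic energy above the separated molecules at B3LYP-D3(BJ)/def2-SVP in the gas phase for the methyl member, 12.9 kcal/mol, is higher than that for the trifluoromethyl member, 7.0 kcal/mol.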